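`O=[S:5]1(=O)[CH2:9][CH:1]=[CH:4][C:6](Br)=[CH:3][CH2:10]1`

Two doubly bonded oxygen atoms sit on the reacting sulfur S5, and the methylene carbons C9 and C10 stand next to it. A bromine atom sits on C6, two bonds from C10 and three bonds from C9, and the two methylene carbons differ in this respect. The reaction as drawn is `O=[S:5]1(=O)[CH2:9][CH:1]=[CH:4][C:6](Br)=[CH:3][CH2:10]1>>O=[S:5]=O.Br/[C:6](=[CH:4]/[CH:1]=[CH2:9])[CH:3]=[CH2:10]`. As drawn, from left to right, this step is a cheletropic loss of sulfur dioxide from a 2,7-dihydrothiepine 1,1-dioxide to a hexa-1,3,5-triene whose middle double bond is cis along the chain. The reactant `O=[S:5]1(=O)[CH2:9][CH:1]=[CH:4][C:6](Br)=[CH:3][CH2:10]1` is a seven-membered ring of S5 and six carbon atoms, with double bonds between C1 and C4 and between C6 and C3. The product side holds two molecules: sulfur dioxide, `O=[S:5]=O`, and the open-chain triene `[CH2:9]=[CH:1]/[CH:4]=[C:6](/Br)[CH:3]=[CH2:10]`. No atom bears a formal charge on either side. The bonds C9-S5 and C10-S5 break, and no new bond joins two atoms that were unbonded in the reactant. S5 ends bonded to its two oxygen atoms alone, while C9 and C10 become the two methylene ends of a chain of six carbon atoms. In that chain, C9-C1 rises to a double bond, C4-C6 rises to a double bond and C3-C10 rises to a double bond. C1-C4 drops to a single bond and C6-C3 drops to a single bond. The bromine atom on C6 now stands on the middle double bond of the triene. In this class one molecule becomes two; energies, geometries and harmonic frequencies alike come from B3LYP-D3(BJ)/def2-SVP, gas phase; for both reaction energies the reactant side's energy is taken off the product side's: a difference between the separate, relaxed molecules of the two sides; 298.15 K, every species an ideal gas at 1 atm. A correction of -17.9 kcal/mol leads from this step's reaction energy of 11.3 kcal/mol in electronic energy to -6.6 kcal/mol in free energy. One molecule ends as two, so vibration has turned into free motion: the entropy term alone comes to -15.0 kcal/mol; zero-point energy and thermal enthalpy make up the other -2.9 kcal/mol of the correction. For the 8,144 computed steps of whatever class in which one molecule becomes two, the largest with 24 non-hydrogen atoms, the median of the corrections is -15.1 kcal/mol and four in five fall between -17.1 kcal/mol and -13.3 kcal/mol; for a step whose class is not counted, that gives: electronic reaction energy less 15.1 kcal/mol, margin 2.0 kcal/mol. That margin comes from the steps counted, most of which lose a small molecule, and does not hold for every class: many steps that split a molecule take off about 18 kcal/mol. Counting this class alone, 137 steps give a median correction of -18.0 kcal/mol, four in five between -18.7 kcal/mol and -17.6 kcal/mol; this step lies inside that range. The reaction energy in free energy of a further step of this class is estimated by its electronic reaction energy less 18.0 kcal/mol, the margin being 0.7 kcal/mol, that range's farthest reach from its median; such a margin covers the correction alone and says nothing of how accurate either reaction energy is. For this step the coarser estimate is -3.8 kcal/mol, the computed value -6.6 kcal/mol: 2.8 kcal/mol away, outside the coarser rule's margin of 2.0 kcal/mol. Worked with the class's median, 11.3 kcal/mol less 18.0 kcal/mol comes to -6.7 kcal/mol, 0.1 kcal/mol from the computed -6.6 kcal/mol, inside the class's margin of 0.7 kcal/mol; on this step the class's rule is the closer of the two. With the geometries unchanged, a better level, ωB97M-V/def2-TZVP, gives this step an electronic reaction energy of +19.7 kcal/mol.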